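`COC(=O)C[N+:3](=[CH2:6])[O-:2].C[C:9]#[CH:4]`

The ring of atoms in which the bonds change counts five at the saddle point: C6, N3 and O2 from one partner, C4 and C9 from the other. The reaction as drawn is `COC(=O)C[N+:3](=[CH2:6])[O-:2].C[C:9]#[CH:4]>>COC(=O)C[N:3]1[CH2:6][CH:4]=[C:9](C)[O:2]1`.

What does each partner bring? The left-hand partner, `[CH2:6]=[N+:3]([O-:2])CC(=O)OC`, is a nitrone. N3 bears a formal plus charge and O2 a formal minus charge, and C6 is a methylene end joined to N3 by a double bond. The remaining substituent on N3 is a methylene group that carries the methyl ester. The other partner, `[CH:4]#[C:9]C`, is propyne: C4 is the terminal carbon with its hydrogen, C9 carries the methyl group, and C4-C9 is a triple bond.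

Which atoms meet? In the product, `COC(=O)C[N:3]1[CH2:6][CH:4]=[C:9](C)[O:2]1`, C6 is bonded to C4 and O2 is bonded to C9. The two ends of the three-atom unit C6, N3, O2 have thus bonded to the two carbons of the triple bond.

What becomes of the old bonds? Two bonds form, C6-C4 and O2-C9, and no drawn bond breaks. C6-N3 drops to a single bond, and C4-C9 drops to a double bond. N3-O2 is drawn as a single bond on both sides. The formal charges on N3 and O2 are gone in the product.

What does the product look like? A five-membered ring closes, running N3, C6, C4, C9, O2 and back to N3. Its one double bond joins C4 and C9. C4 keeps its hydrogen and C9 its methyl group, which therefore stands on the ring carbon next to O2. The ester side chain stays on N3, unchanged. All of these changes belong to the same step, across one saddle point.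

How high is that saddle point?

Each number in a solvent rests on single points at the gas-phase geometries, in electronic energy at B3LYP-D3(BJ)/def2-SVP, and is set against the gas phase; the barrier is counted from the complex of the two partners; up to 0.5 kcal/mol counts as about the same.

For this step the calculation finds a barrier of 12.8 kcal/mol in the gas phase.

With the conductor-like model, acetonitrile raises the barrier by 1.0 kcal/mol; toluene raises it by 0.5 kcal/mol: the second counts as about the same as in the gas phase.

With SMD, acetonitrile raises the barrier by 0.8 kcal/mol; toluene raises it by 0.3 kcal/mol: the second counts as about the same as in the gas phase.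

Which of the two continuum models is used, the conductor-like one or SMD, moves the barrier by no more than 0.5 kcal/mol for either solvent.

By charge is meant the IAO charge.

The labelled atoms are C6, N3 and O2 of the nitrone and C4 and C9 of propyne; at them C6-C4 and O2-C9 form, C6-N3 drops to a single bond, C4-C9 drops to a double bond, and N3-O2 is drawn single on both sides.

The labelled atoms bear 0.19 e less charge, whatever its sign, at the transition state than at the reactant end of the path.

Take 100 steps computed alike whose labelled atoms bear over 0.10 e less charge, signs aside, at the transition state: acetonitrile in the conductor-like model lowers the barrier in 31 of them, leaves it about the same in 36 and raises it in 33; this step is among the 33 with the higher barrier; in SMD acetonitrile raises this step's barrier.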